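Question: in `[N-:3]=[N+:5]=[O:8].COC[C:6]1=[CH:9]CCC1>>COC[C@:6]12CCC[C@H:9]1[O:8][N:5]=[N:3]2`, what must change at the reacting atoms, and what does the transition state cost?

The step drawn here, read from left to right, is a 1,3-dipolar cycloaddition of nitrous oxide to an alkene. Partner A is `[N-:3]=[N+:5]=[O:8]`, which bears N3, N5 and O8, and partner B is `COC[C:6]1=[CH:9]CCC1`, which bears C6 and C9. Start with partner A, a chain of three atoms: N3 at one end, N5 in the middle and O8 at the other end. N5 carries the formal positive charge and N3 the formal negative charge. Partner B is a ring of five carbons with one double bond, C9-C6. C6 carries the methoxymethyl group and has no hydrogen, while C9 carries one hydrogen.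

Charges are IAO charges and bond orders are Wiberg bond orders in the IAO basis, at B3LYP-D3(BJ)/def2-SVP. Two bonds form: N3-C6 and O8-C9. They close a new ring of five atoms, N3, N5, O8, C9 and C6, which shares C9-C6 with the carbon ring. C9-C6 drops to a single bond, and O8-N5 drops to a single bond as well. N3-N5 is drawn double on both sides. As drawn, no bond breaks.

Three things are open. How far have the new bonds come at the transition state? Which partner gives electrons? What does it cost to bend each partner into shape?

Now the transition state. It carries a single imaginary frequency of 419i cm-1, and the optimised structure shows O8-C9 at 2.12 Å and N3-C6 at 2.04 Å at the transition state. The product end of the path has O8-C9 at 1.44 Å at the product end of the path and N3-C6 at 1.48 Å. Turning to bond orders, O8-C9 has covered 34% of the way to its product bond order at the transition state, and N3-C6 has covered 42% of the way to its product bond order. On average the two forming bonds stand at 38% of their change in bond order. Where does this place the saddle point on the path? The transition state is early. The bonds already present in the partners stand at O8-N5 with a bond order of 1.39 at the transition state, C9-C6 with a bond order of 1.44 and N3-N5 with a bond order of 2.09. How do the bonds change along the path? Along the path the bonds change in one stage.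

Now the energies. The level is ωB97M-V/def2-TZVP//B3LYP-D3(BJ)/def2-SVP in the gas phase, the energies are given in electronic energy and a barrier is counted from the separated molecules, unless something else is named. On the electrons, the gap from the HOMO of partner B to the LUMO of partner A at B3LYP-D3(BJ)/def2-SVP, 6.1 eV, is smaller than the gap from the HOMO of partner A to the LUMO of partner B at B3LYP-D3(BJ)/def2-SVP, 9.7 eV. Partner B has given up 0.18 e of charge at the transition state, and partner A has taken up 0.18 e of charge at the transition state. Turning to the cost of bending, the electronic distortion energy of partner B at B3LYP-D3(BJ)/def2-SVP in the gas phase, 8.5 kcal/mol, is smaller than that of partner A, 33.8 kcal/mol. Set against this cost comes an electronic interaction energy of -21.6 kcal/mol between the two distorted partners at the transition state at B3LYP-D3(BJ)/def2-SVP in the gas phase.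

How high is the step? The calculation gives a barrier that comes to 26.3 kcal/mol in electronic energy above the separated molecules at ωB97M-V/def2-TZVP//B3LYP-D3(BJ)/def2-SVP in the gas phase. Where does it end? The step closes with a -17.9 kcal/mol reaction energy in electronic energy between the separate, relaxed molecules of the two sides at ωB97M-V/def2-TZVP//B3LYP-D3(BJ)/def2-SVP in the gas phase.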